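Notes to self on a methoxy shift. Start at the reactant end of the path, where every bond is still the one drawn. The reaction as drawn: `[H]/N=C\[CH:7]=[C:3](\[O:2]C)[NH2:5]>>[H]/N=C\[CH:7]([O:2]C)[C-:3]=[NH2+:5]`.

Read the left side atom by atom. C7 carries one hydrogen, is joined to the imine carbon of the side chain, and is doubly bonded to C3. C3 holds two heteroatoms: O2, the oxygen of the methoxy group, and N5, the nitrogen of the amino group. Now the right side. The methoxy group sits on C7, a saturated carbon that still has its hydrogen and the imine side chain. C3 is bonded only to N5 and C7 and has a formal negative charge. N5 has a formal positive charge and keeps its two hydrogens. O2 keeps its methyl group on both sides, so the group travels whole. The imine end of the chain is the same on both sides.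

Four bonds take part. C7-O2 forms and C3-O2 breaks, so the methoxy group passes from C3 to its neighbour C7. C3-N5 rises to a double bond and C3-C7 drops to a single bond. The ring in the transition state holds three of the labelled atoms, C3, C7 and O2, and C3-N5 lies outside it.

Two conventions for these notes. Here, unless something else is named, an energy here is an electronic energy at B3LYP-D3(BJ)/def2-SVP in the gas phase, and a barrier is counted from the minimum at the reactant end of the path. Also, bond orders are Wiberg bond orders in the IAO basis.

Watch C7-O2 and C3-O2 along the path: at 4% of the stretch of the path in which the bonds change the electronic energy at B3LYP-D3(BJ)/def2-SVP in the gas phase is 51.2 kcal/mol above the minimum at the reactant end of the path, with C7-O2 at 2.23 Å (bond order 0.06), C3-O2 at 1.45 Å (0.94).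

Where does the transition state lie? The transition state lies at 60% of the stretch of the path in which the bonds change.

How high is it? The calculation finds a 96.8 kcal/mol barrier in electronic energy above the minimum at the reactant end of the path at B3LYP-D3(BJ)/def2-SVP in the gas phase. Right beside it stands a 98.1 kcal/mol barrier in electronic energy above the minimum at the reactant end of the path at ωB97M-V/def2-TZVP//B3LYP-D3(BJ)/def2-SVP in the gas phase.

How far have the bond changes come at the transition state? Judged by how far the bond changes have come at the transition state, 55% on average (under 40% early, over 60% late), the transition state is central; the per cent of the stretch says where it lies on the way, which is another measure. The path runs in one stage.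

Back to C7-O2 and C3-O2: at 98% of the stretch of the path in which the bonds change the electronic energy at B3LYP-D3(BJ)/def2-SVP in the gas phase is 73.0 kcal/mol above the minimum at the reactant end of the path, with C7-O2 at 1.51 Å (bond order 0.89), C3-O2 at 2.11 Å (0.12).

At 98% of that stretch the path is not yet at its end: the energy there lies 27.2 kcal/mol above the minimum at the product end of the path. The step carries a reaction energy in electronic energy between the minima at the two ends of the path at B3LYP-D3(BJ)/def2-SVP in the gas phase that comes to 45.8 kcal/mol.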